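I begin where the forecaster began, with the bare drawing. It looks like this: `CC(C)(C)[N+:4](=[CH2:2])[O-:5].CO[CH:1]=[CH2:3]>>CO[C@@H:1]1[O:5][N:4](C(C)(C)C)[CH2:2][CH2:3]1`. The step drawn here, read from left to right, is a 1,3-dipolar cycloaddition of a nitrone to an alkene. Partner A is `[CH2:2]=[N+:4]([O-:5])C(C)(C)C`, which bears C2, N4 and O5, and partner B is `[CH2:3]=[CH:1]OC`, which bears C1 and C3.

The forecaster thought that C2 would be a fairly electrophilic end of the dipole. It thought that O5 would be the nucleophilic end. It reasoned that the methoxy group on C1 would make C3 the nucleophilic carbon of partner B. It reasoned that C1 would best carry developing positive character. The forecaster pictured the filled orbital of partner B meeting the empty orbital of partner A between C3 and C2. It concluded that C2-C3 should be the shorter of the two forming bonds at the transition state. It guessed a length for each of them.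

Next the forecaster reasoned that two strong sigma bonds would replace two pi bonds. It expected a strongly exergonic step. It concluded that the transition state should come early. The forecaster argued that the weakly bound complex would already have paid part of the entropic cost. It assumed that a loss of rotational and vibrational freedom would still be to come. It guessed a barrier in free energy above that complex.

Now I read the drawing for myself. C1 bears the methoxy group and C3 is the terminal carbon of the alkene. C2 is the methylene end of the dipole. N4 bears the tert-butyl group. C2-C3 forms and O5-C1 forms. C3-C1 drops to a single bond. C2-N4 drops to a single bond. The product ring has five atoms: C1, C3, C2, N4 and O5.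

I go to the saddle point. The path runs in one stage. I take C2-C3 now. The calculation has C2-C3 at 2.10 Å at the transition state. The forecast of 2.15 Å for C2-C3 came out 0.05 Å too long, which counts as a hit. The other new bond is my next stop. The optimised structure has O5-C1 at 2.24 Å. The forecast of 2.32 Å for O5-C1 came out 0.08 Å too long, which counts as a hit. With the ring closed, the computed path ends with C2-C3 at 1.53 Å at the product end of the path and O5-C1 at 1.40 Å.

I need a yardstick for progress: the bond orders are of Wiberg's kind, in the IAO basis and the charges are IAO charges, at B3LYP-D3(BJ)/def2-SVP. The new bonds stand at C2-C3 with a bond order of 0.43 at the transition state and O5-C1 with a bond order of 0.28. C2-C3 has covered 43% of the way to its product bond order. O5-C1 has covered 28% of the way to its product bond order. On average the two forming bonds stand at 35% of their change in bond order. Where on the path does that put the saddle point? The blind forecast that the transition state would be early holds: this is an early transition state. I check the other three bonds as well and note C2-N4 with a bond order of 1.37 at the transition state, C3-C1 with a bond order of 1.46 and N4-O5 with a bond order of 1.18. Charge has moved by then. Partner B has given up 0.09 e of charge at the transition state, and partner A has taken up 0.09 e of charge at the transition state.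

Now I commit to the energies. What follows is free energy (low modes after Grimme, 1 atm) at M06-2X/def2-TZVP on geometries from B3LYP-D3(BJ)/def2-SVP in the gas phase, with each barrier counted from the complex of the two partners, wherever nothing else is named. I look at the cost of the saddle point in parts. In the calculation, the 13.5 kcal/mol of electronic energy to distort partner A, the 9.9 kcal/mol of electronic energy to distort partner B and the electronic interaction energy of -17.1 kcal/mol between them add up to the barrier of 6.3 kcal/mol in electronic energy above the separated molecules at B3LYP-D3(BJ)/def2-SVP in the gas phase. For the step as a whole I note a reaction energy of -25.7 kcal/mol in free energy (low modes after Grimme, 1 atm) between the minima at the two ends of the path at M06-2X/def2-TZVP//B3LYP-D3(BJ)/def2-SVP in the gas phase. One number remains, the climb itself. The calculation gives a 19.0 kcal/mol barrier in free energy (low modes after Grimme, 1 atm) above the complex of the two partners at M06-2X/def2-TZVP//B3LYP-D3(BJ)/def2-SVP in the gas phase. The blind forecast of 21.0 kcal/mol for the barrier in free energy (low modes after Grimme, 1 atm) above the complex of the two partners at M06-2X/def2-TZVP//B3LYP-D3(BJ)/def2-SVP in the gas phase came out 2.0 kcal/mol too high, which counts as a hit.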